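In `C[C:8]([CH3:1])=[CH:7][N-:4][N+:6]#[C:3]c1ccc(F)cc1>>C[C:8](=[CH2:1])/[CH:7]=[N:4]\[N:6]=[CH:3]\c1ccc(F)cc1`, C3 carries the para-fluorophenyl ring and stands in a triple bond to N6. N6 bears the formal positive charge, and N4 beside it bears the formal negative charge. N4 is joined to C7, which carries one hydrogen and stands in a double bond to C8. C8 carries two methyl groups, and one of them is C1, with H1 among its three hydrogens.

Which bonds must change? The chain from C1 through C8, C7, N4 and N6 to C3 has six heavy atoms, and H1 passes from one end of it to the other. H1-C3 forms and H1-C1 breaks. C1-C8 rises to a double bond, C7-N4 rises to a double bond, and C8-C7 drops to a single bond. N6-C3 is drawn triple on the left and double on the right. Both formal charges are gone on the right. As drawn, from left to right, this step is a [1,6] shift of hydrogen from a methyl group, cis to the dipole on the far carbon of the vinyl group, to the nitrile carbon of an N-vinyl nitrile imine, giving an azine. This shift is one of two rival steps of this nitrile imine, and this calculation does not show it to beat the other, ring closure to a 4H-pyrazole.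

How high does the saddle point of this shift lie? Unless the sentence names something else, read every energy as electronic energy at ωB97M-V/def2-TZVP on geometries from B3LYP-D3(BJ)/def2-SVP in the gas phase and every barrier as measured from the reactant at its lowest located minimum. The calculation gives a barrier of 21.2 kcal/mol in electronic energy above the reactant at its lowest located minimum at ωB97M-V/def2-TZVP//B3LYP-D3(BJ)/def2-SVP in the gas phase.

From where else can that height be counted? A second starting point exists: the minimum reached at the reactant end of the path. From that minimum, the calculation counts a barrier of 21.6 kcal/mol in electronic energy above the minimum at the reactant end of the path at ωB97M-V/def2-TZVP//B3LYP-D3(BJ)/def2-SVP in the gas phase.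

What does the level of theory do to the number when the geometries stay as they are? Across the four levels, the barrier in electronic energy above the reactant at its lowest located minimum in the gas phase, always with the saddle point and the minima on both sides as optimised at B3LYP-D3(BJ)/def2-SVP, comes to 20.7 kcal/mol at B3LYP-D3(BJ)/def2-SVP, 20.7 kcal/mol at ωB97X-D/6-311+G(d,p), 21.8 kcal/mol at ωB97X-D/def2-TZVP and 21.2 kcal/mol at ωB97M-V/def2-TZVP.

How does each of the two other basis sets compare with the geometry's own level? Going from B3LYP-D3(BJ)/def2-SVP to ωB97X-D/6-311+G(d,p)//B3LYP-D3(BJ)/def2-SVP, in electronic energy in the gas phase, moves the barrier, counted from the reactant at its lowest located minimum, by 0.0 kcal/mol: the two values count as about the same. With the other basis set, going from B3LYP-D3(BJ)/def2-SVP to ωB97X-D/def2-TZVP//B3LYP-D3(BJ)/def2-SVP, in electronic energy in the gas phase, raises the barrier, counted from the reactant at its lowest located minimum, by 1.1 kcal/mol.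

What does a surrounding medium do? Two solvents enter here, each through two continuum models. The barrier, counted from the reactant at its lowest located minimum, moves by 0.3 kcal/mol on the way from the gas phase into a conductor-like polarizable continuum model of acetonitrile, at B3LYP-D3(BJ)/def2-SVP, in electronic energy: the two values count as about the same. In the second model of that solvent, the barrier, counted from the reactant at its lowest located minimum, moves by 0.0 kcal/mol on the way from the gas phase into the SMD (solvation model based on density) continuum model of acetonitrile, at B3LYP-D3(BJ)/def2-SVP, in electronic energy: the two values count as about the same. Turning to the other solvent, the barrier, counted from the reactant at its lowest located minimum, moves by 0.2 kcal/mol on the way from the gas phase into a conductor-like polarizable continuum model of toluene, at B3LYP-D3(BJ)/def2-SVP, in electronic energy: the two values count as about the same. In its second model, the barrier, counted from the reactant at its lowest located minimum, moves by 0.3 kcal/mol on the way from the gas phase into the SMD (solvation model based on density) continuum model of toluene, at B3LYP-D3(BJ)/def2-SVP, in electronic energy: the two values count as about the same.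

Where does the step lead? The product is the azine `[CH2:1]=[C:8](C)/[CH:7]=[N:4]\[N:6]=[CH:3]\c1ccc(F)cc1`, with the former H1 on C3 and a methylene end at C1. The step has a reaction energy that comes to -24.5 kcal/mol in electronic energy between the minima at the two ends of the path at B3LYP-D3(BJ)/def2-SVP in the gas phase. The shift shows a reaction energy that comes to -30.7 kcal/mol in electronic energy between the minima at the two ends of the path at ωB97M-V/def2-TZVP//B3LYP-D3(BJ)/def2-SVP in the gas phase.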